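Which atoms take part, and what does each bear, in `CO[CH3:9].[O:7]=[CH2:4]>>CO[CH2:9][CH2:4][OH:7]`, where C9-C4 and O7-H9 form, C9-H9 breaks and C4-O7 drops to a single bond? The steps of one class all share one pattern of changing bonds between the same elements; in this step a carbon-carbon bond forms, a hydrogen-oxygen bond forms, a carbon-hydrogen bond breaks and a carbon-oxygen double bond becomes a single bond; the members are steps that start from two molecules, taken from a public data set and computed anew. In the steps of one class the same bonds change and the same ones share an atom; the members have at most 10 non-hydrogen atoms.

One molecule is dimethyl ether, `CO[CH3:9]`: one oxygen joined to two methyl groups. The carbon of one of these groups is labelled C9; it bears the ether oxygen and three hydrogens, and H9 is one of those hydrogens. The other molecule is formaldehyde, `[CH2:4]=[O:7]`: its carbon C4 bears two hydrogens and a double bond to O7, and O7 has no other neighbour. H9 passes from C9 to O7 in the same step in which C9 attaches to C4. At the saddle point the reacting atoms C9, H9, O7 and C4 form a ring of four atoms. The product is `CO[CH2:9][CH2:4][OH:7]`, and what is new in it is the carbon-carbon bond C9-C4 and a hydroxyl group: C9 now bears the ether oxygen, two hydrogens and C4; C4 bears two hydrogens, C9 and O7; O7 bears C4 and the former H9.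

In this class two molecules meet at the saddle point; its barriers here are measured from the separated molecules, at B3LYP-D3(BJ)/def2-SVP, gas phase, on that level's own geometries and harmonic frequencies. Vibrations keep half a quantum each even at absolute zero: the zero-point energy; its change on the way to the saddle point goes into the barrier. For this step the calculation gives 73.8 kcal/mol in electronic energy and 73.4 kcal/mol with zero-point energy: its correction is -0.4 kcal/mol. 86 steps of the class are counted: their median correction is -2.0 kcal/mol, and four of five run from -2.9 kcal/mol to -1.0 kcal/mol; this step's correction lies over that range. A margin of 1.0 kcal/mol around the electronic barrier less 2.0 kcal/mol took in at least four in five of these steps: keep it for a further step. 73.8 kcal/mol less 2.0 kcal/mol leaves 71.8 kcal/mol; computed: 73.4 kcal/mol; the gap, 1.6 kcal/mol, lies outside the margin.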